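`CC[CH:1]=[N+:8]=[N-:3].C[C:5]1=[CH:9]C1`

At the saddle point the reacting atoms C1, N8, N3, C5 and C9 form a ring of five atoms. Three of them come from the diazo compound `CC[CH:1]=[N+:8]=[N-:3]`, in which C1 carries the ethyl group, N8 bears the formal positive charge and the terminal N3 the formal negative charge. The other two come from the cyclopropene `C[C:5]1=[CH:9]C1`, where C5 carries the methyl group and C9 a hydrogen, and both are joined to the ring methylene carbon. Two bonds form: C1-C9 is a new bond between the carbon end of the diazo unit and the unsubstituted alkene carbon, and N3-C5 is a new bond between the terminal nitrogen and the methyl-bearing carbon. In the drawn structures C1-N8 drops to a single bond, and C9-C5 drops to a single bond as well. The product `CC[C@H:1]1[N:8]=[N:3][C@@:5]2(C)C[C@@H:9]12` is a bicycle in which the three-membered carbocycle is kept and shares an edge with the heterocycle closed by the addition.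

The saddle point and the minima on both sides were optimised at one level, and every other level enters as a single point on those geometries. An energy now needs its convention: the level is B3LYP-D3(BJ)/def2-SVP in the gas phase and the energies are given in electronic energy, unless something else is named; a barrier is counted from the separated molecules. How high is the barrier at the level of the geometries, and what does each of the other levels give for the same step?

For the geometry's own level the calculation finds a 6.1 kcal/mol barrier in electronic energy above the separated molecules at B3LYP-D3(BJ)/def2-SVP in the gas phase. With the same basis set, the next level yields a 5.7 kcal/mol barrier in electronic energy above the separated molecules at PBE0-D3(BJ)/def2-SVP//B3LYP-D3(BJ)/def2-SVP in the gas phase. Its counterpart with the other basis set of that family has a 7.6 kcal/mol barrier in electronic energy above the separated molecules at PBE0-D3(BJ)/def2-TZVP//B3LYP-D3(BJ)/def2-SVP in the gas phase. Two levels remain, and one of them puts the step at an 8.6 kcal/mol barrier in electronic energy above the separated molecules at M06-2X/6-311+G(d,p)//B3LYP-D3(BJ)/def2-SVP in the gas phase. The remaining single point comes out as a 9.5 kcal/mol barrier in electronic energy above the separated molecules at ωB97X-D/6-311+G(d,p)//B3LYP-D3(BJ)/def2-SVP in the gas phase.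

What does the step release on the way to the bicycle? The computed answer at the geometry's own level is a reaction energy in electronic energy between the separate, relaxed molecules of the two sides at B3LYP-D3(BJ)/def2-SVP in the gas phase that comes to -59.6 kcal/mol. The next level has a reaction energy in electronic energy between the separate, relaxed molecules of the two sides at PBE0-D3(BJ)/def2-SVP//B3LYP-D3(BJ)/def2-SVP in the gas phase that comes to -68.1 kcal/mol. Then comes a reaction energy in electronic energy between the separate, relaxed molecules of the two sides at PBE0-D3(BJ)/def2-TZVP//B3LYP-D3(BJ)/def2-SVP in the gas phase that comes to -65.5 kcal/mol. The fourth value is a reaction energy in electronic energy between the separate, relaxed molecules of the two sides at M06-2X/6-311+G(d,p)//B3LYP-D3(BJ)/def2-SVP in the gas phase that comes to -64.3 kcal/mol. The fifth is a reaction energy in electronic energy between the separate, relaxed molecules of the two sides at ωB97X-D/6-311+G(d,p)//B3LYP-D3(BJ)/def2-SVP in the gas phase that comes to -65.9 kcal/mol.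

How does each barrier stand against that of the geometry's own level? Going from B3LYP-D3(BJ)/def2-SVP to PBE0-D3(BJ)/def2-SVP//B3LYP-D3(BJ)/def2-SVP, in electronic energy in the gas phase, moves the barrier, counted from the separated molecules, by 0.4 kcal/mol, which counts as about the same. Going from B3LYP-D3(BJ)/def2-SVP to PBE0-D3(BJ)/def2-TZVP//B3LYP-D3(BJ)/def2-SVP, in electronic energy in the gas phase, raises the barrier, counted from the separated molecules, by 1.5 kcal/mol. Going from B3LYP-D3(BJ)/def2-SVP to M06-2X/6-311+G(d,p)//B3LYP-D3(BJ)/def2-SVP, in electronic energy in the gas phase, raises the barrier, counted from the separated molecules, by 2.5 kcal/mol. Going from B3LYP-D3(BJ)/def2-SVP to ωB97X-D/6-311+G(d,p)//B3LYP-D3(BJ)/def2-SVP, in electronic energy in the gas phase, raises the barrier, counted from the separated molecules, by 3.4 kcal/mol.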